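Let us start with what the drawing gives us. On the board we have `CO[c:2]1[cH:4][cH:8]o[cH:1]1`, a five-membered ring with one oxygen, and its methoxy group stands on C2. Next to C2 on one side is C1, which carries a hydrogen and is bonded to the ring oxygen. On the other side is C4, a ring carbon with a hydrogen, and beyond it lies C8, also bonded to the ring oxygen. So C1 and C8 flank the oxygen, they are the two ends that can take up new bonds, and the methoxy group stands right beside one of them. Beside this molecule we draw `C/[CH:6]=[CH:3]/[N+](=O)[O-]`, with a nitro group on C3, a methyl group on C6, and a double bond joining C3 and C6.

Two new bonds have to form, and we can pair the ends in two ways. In the para paths C8-C3 forms and C1-C6 forms; in the meta paths C8-C6 forms and C1-C3 forms. Each pairing comes under two names, endo and exo, and we end up with four paths from the same two molecules: exo para, endo para, exo meta and endo meta. In all four the reacting atoms form a ring of six atoms at the transition state. Written out with its labels, the exo para path is `CO[c:2]1[cH:4][cH:8]o[cH:1]1.C/[CH:6]=[CH:3]/[N+](=O)[O-]>>CO[C:2]1=[CH:4][C@@H:8]2O[C@H:1]1[C@H:6](C)[C@H:3]2[N+](=O)[O-]`.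

What would one expect from the structures alone? The forecaster pictured electrons flowing from the furan into the nitroalkene. The forecaster reasoned that the methoxy group on C2 would enlarge the reactivity of C1. It reasoned that the nitro group on C3 would make C6 the most electrophilic site. The forecaster expected the best match to be C1 with C6 and C8 with C3. The forecaster reasoned that the meta paths would pair C1 with a weak acceptor site at C3 and would have higher transition states. The forecaster reasoned that an endo approach would let the nitro group stabilize the forming bonds. It expected an exo approach to lose that stabilization and gain little relief. The forecaster judged that endo would lie below exo in both pairings and that the pairing of the ends would decide most of the ordering.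

What follows is electronic energy at ωB97M-V/def2-TZVP on geometries from B3LYP-D3(BJ)/def2-SVP in the gas phase wherever nothing else is named, with each barrier counted from the separated molecules. For the four paths, the blind forecast that the barriers would rise in the order the endo para path, the exo para path, the endo meta path and the exo meta path holds as far as the calculation tells them apart: in rising order of the barrier in electronic energy above the separated molecules at ωB97M-V/def2-TZVP//B3LYP-D3(BJ)/def2-SVP in the gas phase: the endo para path, 10.4 kcal/mol; the endo meta path, 14.7 kcal/mol, and the exo para path, 15.4 kcal/mol, about the same; the exo meta path, 17.8 kcal/mol.

We turn to the transition states, and the bond orders are of Wiberg's kind, in the IAO basis and the charges are IAO charges, at B3LYP-D3(BJ)/def2-SVP. We begin with the exo para path. C8-C3 has covered 31% of the way to its product bond order at the transition state of the exo para path, and C1-C6 has covered 54% of the way to its product bond order. For the position of this saddle point along the path, the transition state of the exo para path is central.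

Its endo partner has the same two bonds to look at. C8-C3 has covered 17% of the way to its product bond order at the transition state of the endo para path, and C1-C6 has covered 58% of the way to its product bond order. Here the transition state of the endo para path is early.

Now the meta pairing, with the exo member on the board. C8-C6 has covered 55% of the way to its product bond order at the transition state of the exo meta path, and C1-C3 has covered 35% of the way to its product bond order. Of this saddle point we can say that the transition state of the exo meta path is central.

On to the endo member of that pairing. C8-C6 has covered 55% of the way to its product bond order at the transition state of the endo meta path, and C1-C3 has covered 29% of the way to its product bond order. Along the path, the transition state of the endo meta path is central.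

Now we set the two endo paths side by side. The endo para path is favoured over the endo meta path, of the paths computed. Between those two, the barrier in electronic energy above the separated molecules at ωB97M-V/def2-TZVP//B3LYP-D3(BJ)/def2-SVP in the gas phase of the endo meta path lies 4.3 kcal/mol above that of the endo para path.

One atom remains to compare across all four saddle points: C8, the ring carbon that takes up a new bond in every path. In rising order of the charge on C8 at the transition state: the endo meta path, 0.06 e, and the exo meta path, 0.06 e, about the same; the endo para path, 0.09 e, and the exo para path, 0.09 e, about the same. Does the charge on C8 at the transition state go along with the barrier?

Among the four paths, in every pair that differs in both, the lower barrier in electronic energy above the separated molecules at ωB97M-V/def2-TZVP//B3LYP-D3(BJ)/def2-SVP in the gas phase goes with the more positive charge on C8 at the transition state; in two further pairs the barrier differs though that charge does not.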